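Which bonds have to be made and broken in `C[S@@+:7]([CH2-:6])[CH2:9]/[CH:5]=[CH:1]/C1CC1>>C[S:7][CH2:6][C@@H:1](C1CC1)[CH:5]=[CH2:9]`? The carbon-carbon bond C1-C6 forms, and the carbon-sulfur bond C9-S7 breaks.

As drawn, from left to right, this step is a [2,3]-sigmatropic rearrangement of an allylic sulfonium or ammonium ylide.

What does the reactant carry at these atoms? S7 has a positive formal charge and three carbon groups: a methyl group, the methylene C6 and the allylic methylene C9. C6 has the negative formal charge and stands directly on S7. From C9 the chain runs to C5 and on to C1, and C5 and C1 share a double bond drawn trans. C5 bears one hydrogen. C1 bears one hydrogen and a cyclopropyl group. That three-membered ring has none of its bonds on the list of changes.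

What becomes of the double bond? C1-C5 drops to a single bond, and C5-C9 rises to a double bond.

Which atoms take part in the ring at the saddle point? There the reacting atoms C1, C5, C9, S7 and C6 form a ring of five atoms.

What is new in the product? It is a neutral sulfide with no formal charge on any atom. The new bond joins C6 to C1, which is now a saturated carbon bearing a hydrogen, the cyclopropyl group, C6 and the vinyl group made of C5 and C9. C9 is a terminal methylene, and S7 bears the methyl group and C6. The reactant is drawn with a defined configuration at S7, and the product with a defined configuration at C1.

The geometries come from B3LYP-D3(BJ)/def2-SVP; the barriers, electronic energies in the gas phase, count from the reactant at its lowest located minimum.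

The barrier of this step: 5.1 kcal/mol at M06-2X/def2-TZVP; 5.7 kcal/mol at ωB97M-V/def2-TZVP; the move, +0.6 kcal/mol.

The class's own record, 31 steps computed alike: a median move of +1.0 kcal/mol, eight of ten from +0.5 kcal/mol to +1.5 kcal/mol: this step lies inside that span.

A next step of this class computed alike: its barrier at M06-2X/def2-TZVP plus the class's median, give or take 0.5 kcal/mol, is what to expect at ωB97M-V/def2-TZVP: it held in eight of ten or more of these steps.

For this step too the sum came within the allowance: 6.1 kcal/mol, 0.4 kcal/mol from its barrier at ωB97M-V/def2-TZVP; with nothing added the two barriers lie 0.6 kcal/mol apart; this step is one of the 31 steps counted.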